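Let us start with what is drawn: `F/[CH:5]=[CH:7]/COC/[CH:9]=[CH:8]/[CH:4]=[CH2:1]`. C5 carries the fluorine and is double-bonded to C7. C7 is joined through a methylene, the ether oxygen and a second methylene to C9. C9 opens the butadiene unit that runs through C8 and C4 to the unsubstituted methylene end C1. To reach `F[C@@H:5]1[CH2:1][CH:4]=[CH:8][C@H:9]2COC[C@H:7]21`, C1-C5 forms and C9-C7 forms, and a six-membered ring fused to a five-membered ether ring results. C1-C4 drops to a single bond, C8-C9 drops to a single bond, C5-C7 drops to a single bond, and C4-C8 rises to a double bond. The transition state we discuss has the cis shape.

What would one say from the drawing alone? The forecaster reasoned that fluorine does little for the alkene, so the barrier should lie near that of an unactivated intramolecular cycloaddition. It thought that the tether would take something off that value by preorganising the two ends. For the reaction energy, the forecaster argued that trading two pi bonds for two sigma bonds should release a lot of energy, and it expected the fused rings and the lost conjugation of the diene to give some of that back.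

Now we need a convention: what follows is electronic energy at ωB97M-V/def2-TZVP on geometries from B3LYP-D3(BJ)/def2-SVP in the gas phase wherever nothing else is named, with each barrier counted from the reactant at its lowest located minimum. For the saddle point we then write on the board a barrier in electronic energy above the reactant at its lowest located minimum at ωB97M-V/def2-TZVP//B3LYP-D3(BJ)/def2-SVP in the gas phase that comes to 29.9 kcal/mol. On the height of this climb, the blind forecast of 26.0 kcal/mol for the barrier in electronic energy above the reactant at its lowest located minimum at ωB97M-V/def2-TZVP//B3LYP-D3(BJ)/def2-SVP in the gas phase came out 3.9 kcal/mol too low. The product side comes with a -42.7 kcal/mol reaction energy in electronic energy between the separate, relaxed molecules of the two sides at ωB97M-V/def2-TZVP//B3LYP-D3(BJ)/def2-SVP in the gas phase. The blind forecast of -38.0 kcal/mol for the reaction energy in electronic energy between the separate, relaxed molecules of the two sides at ωB97M-V/def2-TZVP//B3LYP-D3(BJ)/def2-SVP in the gas phase came out 4.7 kcal/mol too high.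

The same saddle point carries other numbers as we change the kind of energy. With vibrations at rest included, going from electronic energy to electronic energy with zero-point energy at B3LYP-D3(BJ)/def2-SVP in the gas phase moves the barrier, counted from the reactant at its lowest located minimum, by 0.5 kcal/mol, which counts as about the same. One step on, going from electronic energy to enthalpy at B3LYP-D3(BJ)/def2-SVP in the gas phase moves the barrier, counted from the reactant at its lowest located minimum, by 0.8 kcal/mol, which counts as about the same. The free energy of activation is the difference in free energy between the saddle point and the reactant, thermal and entropic terms included. Here going from electronic energy to free energy (harmonic, 1 atm) at B3LYP-D3(BJ)/def2-SVP in the gas phase raises the barrier, counted from the reactant at its lowest located minimum, by 3.4 kcal/mol, and the calculation arrives at a barrier in free energy (harmonic, 1 atm) above the reactant at its lowest located minimum at ωB97M-V/def2-TZVP//B3LYP-D3(BJ)/def2-SVP in the gas phase that comes to 33.3 kcal/mol. If the low modes are treated after Grimme, we get a barrier in free energy (low modes after Grimme, 1 atm) above the reactant at its lowest located minimum at ωB97M-V/def2-TZVP//B3LYP-D3(BJ)/def2-SVP in the gas phase that comes to 32.4 kcal/mol. At the other standard state we have a barrier in free energy (low modes after Grimme, 1 M) above the reactant at its lowest located minimum at ωB97M-V/def2-TZVP//B3LYP-D3(BJ)/def2-SVP in the gas phase that comes to 32.4 kcal/mol.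

Finally, the starting point of the count. Following the path back from the saddle point leads to a minimum of its own, and from there we find a barrier in electronic energy above the minimum at the reactant end of the path at ωB97M-V/def2-TZVP//B3LYP-D3(BJ)/def2-SVP in the gas phase that comes to 26.2 kcal/mol.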